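`C/[N+:3]([CH2-:6])=[CH:5]/c1ccccc1.Br[C:9]#[CH:4]`

The ring in which the bonds change has five atoms: C5, N3 and C6 from the azomethine ylide, C9 and C4 from the alkyne. The reaction as drawn is `C/[N+:3]([CH2-:6])=[CH:5]/c1ccccc1.Br[C:9]#[CH:4]>>C[N:3]1[CH2:6][C:9](Br)=[CH:4][C@@H:5]1c1ccccc1`. The step drawn here, read from left to right, is a 1,3-dipolar cycloaddition of an azomethine ylide to an alkyne.

On the left, `[CH2-:6]/[N+:3](C)=[CH:5]\c1ccccc1` has N3 at its centre. N3 carries a methyl group and a formal positive charge. It is double-bonded to C5, which bears a phenyl group and one hydrogen, and single-bonded to C6, a methylene end with a formal negative charge. The partner `[CH:4]#[C:9]Br` is a chain of two carbons: C9 carries the bromine, C4 carries a hydrogen, and a triple bond joins the two.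

On the right stands `C[N:3]1[CH2:6][C:9](Br)=[CH:4][C@@H:5]1c1ccccc1`, a five-membered ring with one nitrogen. N3 still has its methyl group, C5 its phenyl group and C9 its bromine. Two bonds form: C5-C4 joins the carbon with the phenyl group to the carbon with the hydrogen, and C6-C9 joins the methylene end to the carbon with the bromine. C5-N3 drops to a single bond. C9 and C4 are drawn with a double bond in the ring.

Two conventions apply from here on. Unless the sentence names something else, read every energy as electronic energy at B3LYP-D3(BJ)/def2-SVP in the gas phase and every barrier as measured from the complex of the two partners. By bond order is meant the Wiberg bond order in the IAO basis.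

How far apart do C5 and C4 stand, and C6 and C9, at the start of the stretch in which these bonds change? 1% of the way along the stretch of the path in which the bonds change, the electronic energy at B3LYP-D3(BJ)/def2-SVP in the gas phase lies 2.4 kcal/mol above the complex of the two partners; C5-C4 measures 2.80 Å (bond order 0.06), C6-C9 measures 2.80 Å (0.06).

Where on that stretch does the transition state lie? The transition state lies at 21% of the stretch of the path in which the bonds change.

What do C5-C4 and C6-C9 measure at that point? 21% of the way along the stretch of the path in which the bonds change, the electronic energy at B3LYP-D3(BJ)/def2-SVP in the gas phase lies 4.2 kcal/mol above the complex of the two partners; C5-C4 measures 2.63 Å (bond order 0.15), C6-C9 measures 2.46 Å (0.20).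

How far have the bond changes come at the transition state? Judged by how far the bond changes have come at the transition state, 17% on average (under 40% early, over 60% late), the transition state is early; the per cent of the stretch says where it lies on the way, which is another measure.

How high is the transition state? The calculation gives a barrier of 4.2 kcal/mol in electronic energy above the complex of the two partners at B3LYP-D3(BJ)/def2-SVP in the gas phase. Beside it stands a barrier of 5.1 kcal/mol in electronic energy above the complex of the two partners at ωB97M-V/def2-TZVP//B3LYP-D3(BJ)/def2-SVP in the gas phase.

Along the path the bonds change in one stage.

What lengths and bond orders do C5-C4 and C6-C9 reach near the close of the stretch? 99% of the way along the stretch of the path in which the bonds change, the electronic energy at B3LYP-D3(BJ)/def2-SVP in the gas phase lies 64.4 kcal/mol below the complex of the two partners; C5-C4 measures 1.67 Å (bond order 0.91), C6-C9 measures 1.52 Å (0.99).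

At 99% of that stretch the path is not yet at its end: the energy there lies 18.0 kcal/mol above the minimum at the product end of the path. The step has a -82.4 kcal/mol reaction energy in electronic energy between the minima at the two ends of the path at B3LYP-D3(BJ)/def2-SVP in the gas phase.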